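Which bonds change, in what sequence, and how high is the barrier in the step `CC(=O)N(C)[C@@H]1C[C@@H:2]2[C:8](=O)[O:7][C@H:6]1[CH:3]=[CH:1]2>>O=[C:8]=[O:7].CC(=O)N(C)[C@@H]1C[CH:2]=[CH:1][CH:3]=[CH:6]1`?

The bridgehead C2 carries the carbonyl carbon C8, and the bridgehead C6 carries the ring oxygen O7. C8 and O7 are bonded to each other and make up the bridge. A methylene group sits next to C2, and the carbon bearing the N-methylacetamide group sits next to C6. C1 and C3 are joined by a double bond, with C1 on C2 and C3 on C6.

As drawn, from left to right, this step is a retro-Diels-Alder loss of carbon dioxide from the bicyclic adduct of a 2-pyrone and an alkene.

C2-C8 and C6-O7 break, so C8 leaves with O7 as carbon dioxide. In the ring left behind, C2-C1 rises to a double bond, C3-C6 rises to a double bond, and C1-C3 drops to a single bond; in the fragment that leaves, C8-O7 rises to a double bond.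

The forecaster reasoned that the step would carry no ionic character. It expected a single transition state and one stage. The forecaster reasoned that the carbon-oxygen bond C6-O7 would be weaker than the carbon-carbon bond C2-C8. It expected C6-O7 to change earlier along the path and C2-C8 to break as the fragment straightened into carbon dioxide. The forecaster reasoned that release of so stable a small molecule would pull the path strongly downhill, and it expected the transition state in the middle of the coordinate. The forecaster reasoned that the fragmentation would need thermal activation, and it expected the acetamide group to alter the barrier only mildly.

Now the path. Unless something else is named, an energy here is an electronic energy at B3LYP-D3(BJ)/def2-SVP in the gas phase, and a barrier is counted from the minimum at the reactant end of the path. Here by bond order is meant the Wiberg bond order in the IAO basis.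

The two bonds to watch are C2-C8 and C6-O7: 3% into the stretch of the path in which the bonds change, the electronic energy at B3LYP-D3(BJ)/def2-SVP in the gas phase stands at 9.3 kcal/mol above the minimum at the reactant end of the path; C2-C8 is 1.53 Å long (bond order 0.92), C6-O7 is 1.65 Å long (0.80).

Where does the transition state lie? The transition state comes at 53% of the stretch of the path in which the bonds change. The blind forecast that the transition state would be central holds: the two breaking bonds have made 54% of their change in bond order at the transition state, on average: by that measure (under 40% early, over 60% late) it is central; where it lies on the way, in per cent of the stretch, is another measure.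

How high is the barrier? The calculation gives a barrier of 40.2 kcal/mol in electronic energy above the minimum at the reactant end of the path at ωB97M-V/def2-TZVP//B3LYP-D3(BJ)/def2-SVP in the gas phase. The path itself has a barrier of 32.3 kcal/mol in electronic energy above the minimum at the reactant end of the path at B3LYP-D3(BJ)/def2-SVP in the gas phase. The blind forecast of 30.0 kcal/mol for the barrier in electronic energy above the minimum at the reactant end of the path at B3LYP-D3(BJ)/def2-SVP in the gas phase lies 2.3 kcal/mol under the calculated value.

Do the two bonds change together or one after the other? The blind forecast that C6-O7 would change before C2-C8 along the path holds: along the path C6-O7 changes before C2-C8. In figures, C6-O7 reaches half of its change at 38% of the stretch of the path in which the bonds change, and C2-C8 reaches half of its change at 62% of that stretch. At the transition state, C2-C8 is less advanced than C6-O7.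

How many stages does the path have? The blind forecast that the path would run in one stage holds: the path has a single stage.

Again the atoms to look at are C2, C8, C6 and O7: 99% into the stretch of the path in which the bonds change, the electronic energy at B3LYP-D3(BJ)/def2-SVP in the gas phase stands at 12.1 kcal/mol above the minimum at the reactant end of the path; C2-C8 is 2.38 Å long (bond order 0.08), C6-O7 is 2.56 Å long (0.02).

The point at 99% of that stretch is not the path's end: its energy stands 20.8 kcal/mol above the minimum at the product end of the path. The step has a reaction energy of -8.7 kcal/mol in electronic energy between the minima at the two ends of the path at B3LYP-D3(BJ)/def2-SVP in the gas phase.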